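At the reactant end of the path, before any bond has started to change, two separate molecules stand at the start. Written with labels on the reacting atoms, the step is `C[Si](C)(C)[c:3]1c(=O)o[cH:7][cH:4][cH:1]1.[CH:2]#[CH:6]>>C[Si](C)(C)[C@:3]12C(=O)O[C@H:7]([CH:4]=[CH:1]1)[CH:6]=[CH:2]2`. The step drawn here, read from left to right, is a Diels-Alder reaction of a 2-pyrone with an alkyne.

The ring partner is `C[Si](C)(C)[c:3]1c(=O)o[cH:7][cH:4][cH:1]1`. Its ring has six atoms, five carbons and one oxygen. Start at C3, which carries the trimethylsilyl group. On one side C3 is joined to the carbonyl carbon of the ring ester group, and that carbon is joined to the ring oxygen. The ring oxygen is joined to C7, C7 to C4, C4 to C1, and C1 back to C3. C7, C4 and C1 each carry one hydrogen. The other partner is acetylene, `[CH:2]#[CH:6]`, with one hydrogen on each of C2 and C6 and a triple bond between them.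

The reacting ends of the ring partner are C3 and C7, and they are unlike. C3 bears the silicon group and sits next to the carbonyl carbon. C7 bears a hydrogen and sits next to the ring oxygen. The two acetylene carbons carry the same substituent, a hydrogen each.

Now the bonds. Two new bonds form: C3-C2 and C7-C6. No bond breaks, and no atom leaves. Within the ring partner, C3-C1 drops to a single bond, C4-C7 drops to a single bond, and C1-C4 rises to a double bond. C2-C6, a triple bond in acetylene, is a double bond in the product.

The product is `C[Si](C)(C)[C@:3]12C(=O)O[C@H:7]([CH:4]=[CH:1]1)[CH:6]=[CH:2]2`. C3 and C7 are now bridgeheads, linked by three bridges of two atoms each. One bridge is C1 and C4, joined by a double bond. One is C2 and C6, also joined by a double bond. The third is the ester group, its carbonyl carbon on C3 and its oxygen on C7. C3 keeps the trimethylsilyl group and now has four single bonds, to silicon, the carbonyl carbon, C1 and C2. C7 keeps its hydrogen, and its other three bonds go to the ring oxygen, C4 and C6.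

How far a bond has come means the share that it has made of its change in Wiberg bond order between the path's two ends; energies are electronic, at B3LYP-D3(BJ)/def2-SVP, in the gas phase, counted from the complex of the two partners. 24.5 kcal/mol up to the saddle point, -29.7 kcal/mol from end to end of the path. The saddle point in numbers: C3-C2 2.32 Å (bond order 0.30) and C7-C6 2.13 Å (bond order 0.38). At the saddle point the two forming bonds have come 35% of their way on the mean; its class, 157 steps computed alike, has a median of 33%, with eight of ten from 31% to 35%: this step lies at the upper edge of that span, within a point of its end. Up to a reaction energy of -31.9 kcal/mol, their median, these steps make up the more downhill half, with saddle points at a median of 32%; the other half at 34%: in this class the bonds have come less far at the saddle points of the more downhill steps; this step is of the less downhill half. Three classes computed alike, in the order of their median reaction energies, each with that median and with the median of how far the bonds have come at its saddle points: 30 steps of the kind a gas-phase four-centre addition of a single alcohol molecule across the two carbons of a ketene: -38.7 kcal/mol, 46%; this step's own class, 157 steps: -31.9 kcal/mol, 33%; 54 steps of the kind a loss of dinitrogen from a diazirine to a carbene: +2.2 kcal/mol, 37%. Eight of ten or more of the steps of this step's class keep within 2 points of its median; allow for as much on a next step of the class; less far the more downhill that next step is. At the more reliable ωB97M-V/def2-TZVP the median reaction energy for the loss of dinitrogen from a diazirine to a carbene would be about -3 kcal/mol in place of +2.2 kcal/mol, so over half of the steps counted for it are downhill, not uphill.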